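The bonds to make and break can be read from the drawing of the step: `COc1ccc(-c2ccc[c:5]([N:9]=[N+:1]=[N-:3])[n:7]2)cc1>>COc1ccc(-c2ccc[c:5]3[n:9][n:1][n:3][n:7]23)cc1`. N7-N3 forms, and that is the one new bond; no bond breaks outright. Two others change in order alone in the calculation: C5-N9 goes up, N1-N3 goes down.

Look at the starting material. A six-membered ring carries N7, and next to N7 stands C5, which holds the three-nitrogen chain N9, N1, N3 through N9. On the other side of N7 sits a ring carbon bearing the methoxyphenyl group, and that group stays as drawn on both sides. N1 carries a formal plus charge and N3 a formal minus charge; in the product as drawn both charges are gone. The end of the chain, N3, has to reach N7, and when it does, the atoms C5, N9, N1, N3 and N7 make up a new five-membered ring fused to the old one. As drawn, from left to right, this step is an azide-tetrazole ring closure.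

A synthetic chemist reading a barrier in a paper has plain questions. How high is the barrier for this closure? What is the energy balance between the open and the closed form? And how far does each number differ from level to level?

The saddle point and the minima on both sides were optimised at B3LYP-D3(BJ)/def2-SVP in the gas phase, and every other level here is a single point on those geometries. What follows is electronic energy at B3LYP-D3(BJ)/def2-SVP in the gas phase wherever nothing else is named, with each barrier counted from the reactant at its lowest located minimum.

For the climb from the open form to the closed ring, the calculation finds a barrier in electronic energy above the reactant at its lowest located minimum at B3LYP-D3(BJ)/def2-SVP in the gas phase that comes to 20.3 kcal/mol. The balance between the two forms comes out as a 2.4 kcal/mol reaction energy in electronic energy between the separate, relaxed molecules of the two sides at B3LYP-D3(BJ)/def2-SVP in the gas phase.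

What happens when the dispersion term is left out? Next comes a barrier in electronic energy above the reactant at its lowest located minimum at B3LYP/def2-SVP//B3LYP-D3(BJ)/def2-SVP in the gas phase that comes to 21.4 kcal/mol. Beside it stands a 3.7 kcal/mol reaction energy in electronic energy between the separate, relaxed molecules of the two sides at B3LYP/def2-SVP//B3LYP-D3(BJ)/def2-SVP in the gas phase. At B3LYP-D3(BJ)/def2-SVP, in electronic energy, the D3(BJ) dispersion term lowers the barrier, counted from the reactant at its lowest located minimum, by 1.1 kcal/mol.

Now the basis set changes. This step then carries a barrier in electronic energy above the reactant at its lowest located minimum at B3LYP/6-31G(d)//B3LYP-D3(BJ)/def2-SVP in the gas phase that comes to 18.3 kcal/mol. The balance of the two forms is a -0.3 kcal/mol reaction energy in electronic energy between the separate, relaxed molecules of the two sides at B3LYP/6-31G(d)//B3LYP-D3(BJ)/def2-SVP in the gas phase. Set against B3LYP-D3(BJ)/def2-SVP, B3LYP/6-31G(d)//B3LYP-D3(BJ)/def2-SVP lowers the barrier, counted from the reactant at its lowest located minimum, by 2.0 kcal/mol, both in electronic energy in the gas phase.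

Last comes a barrier in electronic energy above the reactant at its lowest located minimum at M06-2X/6-311+G(d,p)//B3LYP-D3(BJ)/def2-SVP in the gas phase that comes to 21.7 kcal/mol. With it goes a -1.9 kcal/mol reaction energy in electronic energy between the separate, relaxed molecules of the two sides at M06-2X/6-311+G(d,p)//B3LYP-D3(BJ)/def2-SVP in the gas phase. Set against B3LYP-D3(BJ)/def2-SVP, M06-2X/6-311+G(d,p)//B3LYP-D3(BJ)/def2-SVP raises the barrier, counted from the reactant at its lowest located minimum, by 1.4 kcal/mol, both in electronic energy in the gas phase.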